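Look at the chain with me. The forecaster thought at once of two double bonds closing onto each other across four atoms. Here is the starting structure: `C/[C:3](O)=[C:5](\N)C[CH:2]=[O:9]`. C3 carries a methyl and a hydroxyl group, C5 carries the amino group, and one methylene carbon links C5 to the aldehyde carbon C2, which is doubly bonded to O9. In the product, `C[C@@:3]1(O)[O:9][C@@H:2]2C[C@@:5]21N`, C5-C2 forms and C3-O9 forms. What rings does that make? A ring of four atoms from C3, C5, C2 and O9, and a ring of three carbons from C5, the methylene and C2.

How did the reasoning go from there? The forecaster reasoned that a thermal closure of two double bonds across four centres should be electronically disfavoured. It reasoned that the small fused rings should put the product high above the chain, so the barrier should be high. The forecaster argued that the amino and hydroxyl groups should make C5 the attacking carbon, reaching for the carbonyl carbon in an aldol-like way, though it was mistaken about the amino group, which pushes electron density toward C3; of the two, only the hydroxyl group favours C5. It thought that O9 would close onto C3 only once C5 had begun to give up electron density. The carbon-carbon contact was therefore expected to be the shorter of the two at the saddle point, and the carbon-oxygen contact was expected to be only a little longer. The forecaster concluded that a product lying so high should pull the transition state toward itself, so that both new bonds would already be short and the transition state late.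

Now to the saddle point itself. The reacting atoms form a ring of four atoms there, and the calculation gives C5-C2 at 1.61 Å and C3-O9 at 2.26 Å at the transition state. For reference, the finished bicycle has a C5-C2 distance of 1.51 Å at the product end of the path and a C3-O9 distance of 1.47 Å. How far has each bond come? A word on terms: by bond order is meant the Wiberg bond order in the IAO basis, by charge the IAO charge. The calculation finds that C5-C2 has covered 78% of the way to its product bond order at the transition state, while C3-O9 has covered 24% of the way to its product bond order. As for the path as a whole, along the path the bonds change in one stage, and along the path C3-O9 lags behind C5-C2. Where does the charge sit meanwhile? On the oxygen the calculation gives a charge of -0.39 e on O9 at the reactant end of the path and a charge of -0.66 e on O9 at the transition state. On the carbon it will bond to, the calculation gives a charge of 0.23 e on C3 at the reactant end of the path and a charge of 0.44 e on C3 at the transition state.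

How high is the climb? The convention comes next: the level is B3LYP-D3(BJ)/def2-SVP in the gas phase and the energies are given in electronic energy, unless something else is named; a barrier is counted from the minimum at the reactant end of the path. The calculation gives a barrier of 63.0 kcal/mol in electronic energy above the minimum at the reactant end of the path at B3LYP-D3(BJ)/def2-SVP in the gas phase. The end point of the path lies at a reaction energy of 30.4 kcal/mol in electronic energy between the minima at the two ends of the path at B3LYP-D3(BJ)/def2-SVP in the gas phase.

You can now go through the items one by one. On the carbon-carbon contact: the blind forecast of 1.88 Å for C5-C2 at the transition state came out 0.27 Å too long. On the carbon-oxygen contact: the forecast of 2.00 Å for C3-O9 came out 0.26 Å too short. On the height of the climb: the blind forecast of 50.0 kcal/mol for the barrier in electronic energy above the minimum at the reactant end of the path at B3LYP-D3(BJ)/def2-SVP in the gas phase came out 13.0 kcal/mol too low. On the place of the saddle point along the path: the blind forecast that the transition state would be late does not hold: this is a central transition state. With the geometries unchanged, a better level, ωB97M-V/def2-TZVP, gives this step a reaction energy of +23.1 kcal/mol.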